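Look at the two drawings before anything else. In `FC(F)[C:2]#[N+:5][S-:9]` a difluoromethyl group sits on C2, the carbon end of the chain of carbon, nitrogen and sulfur; in `C[C:2]#[N+:5][S-:9]` a methyl group sits on that same atom. The other reactant, `[CH2:8]=[C:3](C)c1cccnc1`, is the same in both reactions: C3 carries a methyl group and a pyridyl ring, and C8 is the methylene end. Which bonds change? C2-C3 and S9-C8 form, C2-N5 drops to a double bond, and C3-C8 drops to a single bond. The product is drawn with a five-membered ring. The group that varies therefore stands directly on an atom that gains a bond.

What would you expect from the structures alone? The forecaster reasoned that the main interaction in the transition state would be donation from the alkene into the empty orbital of the sulfur-bearing partner. It reasoned that the difluoromethyl group would pull down the frontier orbitals of that partner and strengthen this donation. The forecaster thought that the partner would also bend more willingly toward the shape of the ring. The forecaster expected some added cost at C2-C3 from the size of the group, but it judged that cost to be small. The forecaster expected the difluoromethyl member to have the lower barrier and guessed a figure for the gap.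

Barriers are counted from the separated molecules; unless something else is named they are given in electronic energy, in the gas phase, at ωB97M-V/def2-TZVP//B3LYP-D3(BJ)/def2-SVP. The blind forecast that the difluoromethyl member would have the lower barrier holds: the barrier in electronic energy above the separated molecules at ωB97M-V/def2-TZVP//B3LYP-D3(BJ)/def2-SVP in the gas phase for the methyl member, 8.6 kcal/mol, is higher than that for the difluoromethyl member, 5.9 kcal/mol. On the size of the gap, the blind forecast of 1.5 kcal/mol for the gap by which the difluoromethyl member would lie below the other, both barriers taken in electronic energy above the separated molecules at ωB97M-V/def2-TZVP//B3LYP-D3(BJ)/def2-SVP in the gas phase, came out 1.2 kcal/mol too small, which counts as a hit. In the calculation, the barrier in electronic energy above the separated molecules at ωB97M-V/def2-TZVP//B3LYP-D3(BJ)/def2-SVP in the gas phase of the difluoromethyl member lies 2.7 kcal/mol below that of the methyl member.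

Now open up the two transition states. The bond orders are of Wiberg's kind, in the IAO basis and the charges are IAO charges, at B3LYP-D3(BJ)/def2-SVP. Take C2-C3, the bond that forms at the atom carrying the changed group. Here the two members are about the same in the C2-C3 distance, the charge on C3 and the charge on C8, all at the transition state. Now turn to S9-C8, the other bond that forms. In the optimised structures, S9-C8 at the transition state of the methyl member, 2.58 Å, is shorter than that bond at the transition state of the difluoromethyl member, 2.66 Å. How evenly do the two bonds come along in the difluoromethyl member? S9-C8 and C2-C3 are about equally far along at the transition state of the difluoromethyl member. And where on the path do the two saddle points stand? The transition state is early in both members.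

Where does the step end? According to the calculation, the reaction energy in electronic energy between the separate, relaxed molecules of the two sides at ωB97M-V/def2-TZVP//B3LYP-D3(BJ)/def2-SVP in the gas phase for the methyl member, -47.7 kcal/mol, is higher than that for the difluoromethyl member, -57.5 kcal/mol.

You still have the charges to look at, beginning with the atom that bears the group. At C2, the charge on C2 at the transition state of the difluoromethyl member, 0.06 e, is more negative than that at the transition state of the methyl member, 0.13 e. Then go to the far end of the chain. At S9, the charge on S9 at the transition state of the difluoromethyl member, 0.08 e, is more positive than that at the transition state of the methyl member, 0.04 e.

Does the charge on S9 go along with the barrier here?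

In this pair the lower barrier in electronic energy above the separated molecules at ωB97M-V/def2-TZVP//B3LYP-D3(BJ)/def2-SVP in the gas phase goes with the more positive charge on S9 at the transition state.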